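The first reaction is drawn as `C/[CH:12]=[NH+:14]\[O-:4].C[N:9]=[C:11]=O>>C[N:9]1[O:4][NH:14][CH:12](C)[C:11]1=O`, and the second reaction as `CC(C)[N+:10](=[CH2:6])[CH-:8]C.O[CH2:5]O>>CC(C)[N:10]([CH3:6])[CH:8](C)[CH:5](O)O`. Each drawing is one step, with its start on the left of the arrow and its end on the right, and the discussion here reads both atom by atom. The drawings give connectivity and formal charges; they say nothing on how the changes are spaced along the way, and nothing on that point is claimed below.

The first reaction begins with two small neutral molecules, each carrying one methyl group. One is the nitrone `C/[CH:12]=[NH+:14]\[O-:4]`. Its C12 carries a methyl group and one hydrogen and is doubly bonded to N14. N14 carries a hydrogen of its own and a positive formal charge, and O4, bonded to N14, carries the negative formal charge, so the molecule as a whole is neutral. The other is methyl isocyanate, `C[N:9]=[C:11]=O`, a short chain in which the methyl group sits on N9, N9 is doubly bonded to C11, and C11 is doubly bonded to an unlabelled oxygen atom. Counted off the drawing, the nitrone has five bonds to hydrogen and the isocyanate three.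

Two bonds form. C12-C11 joins the carbon end of the nitrone to the middle carbon of the isocyanate, and N9-O4 joins the isocyanate nitrogen to the nitrone oxygen. C12-N14 drops to a single bond, and N9-C11 drops to a single bond. The drawing has no bond that breaks outright, and every hydrogen stays on the atom that held it. The product is `C[N:9]1[O:4][NH:14][CH:12](C)[C:11]1=O`. It is a five-membered ring. Going round it from N9, one meets O4, N14, C12 and C11, and then N9 again. N9 now has three single bonds, to its methyl group, to O4 and to C11. C11 keeps its doubly bonded oxygen, which now stands on the ring. C12 bears four different groups: hydrogen, methyl, N14 and C11. The formal charges on N14 and O4 are gone, and a ring stands where two open molecules stood.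

The level is ωB97M-V/def2-TZVP on geometries from B3LYP-D3(BJ)/def2-SVP in the gas phase throughout; each barrier is counted from the separated molecules. Zero-point and thermal terms come from a frequency calculation at B3LYP-D3(BJ)/def2-SVP, at 298.15 K. For the first reaction, in kcal/mol: 38.6 in electronic energy, 40.2 with zero-point energy, 39.0 as an enthalpy, 53.7 as a free energy (harmonic, 1 atm), 51.4 as a free energy (low modes after Grimme, 1 M).

The second reaction begins with two neutral molecules, one of them bearing separated formal charges. One is the azomethine ylide `CC(C)[N+:10](=[CH2:6])[CH-:8]C`. Its N10 carries an isopropyl group and a positive formal charge and is doubly bonded to the methylene end, C6. Also bonded to N10 is C8, which carries a methyl group, one hydrogen and the negative formal charge. The other is methanediol, `O[CH2:5]O`, whose one carbon, C5, bears two hydroxyl groups and two hydrogens, and one of those hydrogens is H5. Counted off the drawing, the ylide has thirteen bonds to hydrogen and the diol four.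

Two bonds form and one breaks. C5-C8 joins the diol carbon to the carbon of the ylide that held the negative charge. C5-H5 breaks and C6-H5 forms, which carries H5 from the diol carbon across to the methylene end. C6-N10 drops to a single bond. The isopropyl group, the methyl group on C8 and the two hydroxyl groups come through unchanged. The product is `CC(C)[N:10]([CH3:6])[CH:8](C)[CH:5](O)O`, an open-chain tertiary amine. N10 now bears three groups through single bonds: the isopropyl group, C6 and C8. C6 has become a methyl group, with the former H5 as its third hydrogen. C8 bears its methyl group, its hydrogen, N10 and C5. C5 keeps both hydroxyl groups and one hydrogen. The formal charges on N10 and C8 are gone, and the product remains an open chain.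

The second reaction's barrier in kcal/mol: electronic energy 33.7; with zero-point energy 32.6; enthalpy 32.0; free energy (harmonic, 1 atm) 44.5; free energy (low modes after Grimme, 1 M) 42.9.

In each drawing the left side holds a pair of molecules and the right side one product that contains every atom of the pair. Moving the standard state from 1 atm to 1 M lowers both free-energy barriers by 1.9 kcal/mol at 298.15 K (RT ln 24.46): in each reaction two molecules become one saddle point. The low modes' treatment after Grimme moves the first reaction's barrier by -0.4 and the second's by +0.3 kcal/mol in the last step, apart from the standard state.

Both left sides hold one molecule with a positive nitrogen beside a negatively charged neighbour, and one partner without formal charges. That neighbour is an oxygen in the nitrone and a carbon in the ylide. In both drawings a new carbon-carbon bond appears, and the carbon-nitrogen double bond of the charged molecule ends as a single bond. The two part at the second new bond. The nitrone's oxygen ties onto the isocyanate nitrogen and closes a ring, whereas the ylide's methylene end takes a hydrogen from the diol and the chain stays open.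

Side by side on the drawings, one or more of the bonds that form or break in the second reaction end at a hydrogen atom, in the first reaction none does; both start from two molecules and end as one; the two are paired because their electronic barriers lie within 5.0 kcal/mol, their heavy atoms within three, they share no molecule and are not of one class. The first reaction's barrier is the higher in both: by 4.9 kcal/mol in electronic energy and by 8.5 kcal/mol in free energy (low modes after Grimme, 1 M), a gap wider by 3.6 kcal/mol. Step by step, the first reaction's barrier less the second's changes by +2.7 with zero-point energy, by -0.6 on the way to enthalpy, by +2.2 on the way to free energy and by -0.7 kcal/mol in the last step: together +3.6 kcal/mol, from +4.9 kcal/mol in electronic energy to +8.5 kcal/mol in free energy (low modes after Grimme, 1 M); a plus raises the first reaction's barrier against the second's. No other step moves the gap as far as zero-point energy does; that step leads in 57 of every 100 pairs of this kind (a hydrogen at the changing bonds in one reaction alone; both from two molecules to one) drawn as this one is, computed alike, in which one step leads at all; zero-point energy and the last step pull against each other. Zero-point energy shifts the second reaction's barrier by -1.1 and the first reaction's by +1.6 kcal/mol; 2.7 kcal/mol lies between the two steps, and the lower one is the second reaction's.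

C5-H5 sits on the diol carbon of the second reaction, the atom that bears both hydroxyl groups, and it is the one bond to hydrogen on either drawing that breaks. Above 2,500 cm-1 the first reaction has eight modes in the two separate molecules and eight at the saddle point, the second seventeen and sixteen; in both the first count equals the number of bonds to hydrogen atoms; in the second reaction one bond to hydrogen breaks, C5-H5, and one such mode is missing at the saddle point; in the first reaction none breaks and none is missing. Counting the stretches of the bonds to hydrogen on the two drawings apart from everything else, the modes above 2,500 cm-1 move the first reaction's barrier by 0.0 and the second's by -4.8 kcal/mol: the second reaction's part is the lower by 4.8 kcal/mol; all other modes together move the first's by +1.6 and the second's by +3.7 kcal/mol. For the nitrone with its isocyanate and the ylide with its diol, in this pair, as in 67 of 100 of its kind, the lower zero-point step is that of the reaction with a hydrogen among the atoms whose bonds form or break; here every pair of the kind is counted, whichever step leads, and only the two zero-point steps are compared. The modes above 2,500 cm-1 are the stretches of the bonds to hydrogen; in the second reaction the hydrogen whose bond breaks has no such stretch at the saddle point, and that stretch's zero-point energy comes off the barrier; all other modes together take back 2.1 kcal/mol of the 4.8 kcal/mol that the modes above 2,500 cm-1 put between the two zero-point steps.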